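`C[N-:2][N+:3]#[C:8]C(F)(F)F.COC(=O)[C:9]#[N:5]`

Which bonds have to be made and broken between N2, C8, N5 and C9 in `C[N-:2][N+:3]#[C:8]C(F)(F)F.COC(=O)[C:9]#[N:5]>>COC(=O)[c:9]1[n:2](C)[n:3][c:8](C(F)(F)F)[n:5]1`?

As drawn, from left to right, this step is a 1,3-dipolar cycloaddition of a nitrile imine to a cyano group.

Two bonds form: C8-N5 and N2-C9. No bond is cut outright; what is given up lies in two triple bonds. C8-N3 is drawn triple in the nitrile imine and double in the product, and N5-C9 is drawn triple in the cyano group and double in the product.

What does each molecule bring to these atoms? The nitrile imine carries a methyl group on N2, which bears the formal negative charge. N3, bonded to N2, bears the formal positive charge, and C8 carries a trifluoromethyl group. The other molecule is methyl cyanoformate: C9 carries the ester group through its carbonyl carbon, and N5 is the terminal atom of the cyano group.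

What does the product look like? It is a neutral triazole, a five-membered ring that runs from N2 through N3, C8, N5 and C9 back to N2, with no formal charges.

The barriers told here are electronic energies, all at B3LYP-D3(BJ)/def2-SVP; nothing was optimised in a solvent model: the gas-phase geometries are kept, and the energy in such a model is computed on them as they are; each barrier stands above the separated molecules.

For this step the calculation gives a barrier of 2.2 kcal/mol in the gas phase and of 4.8 kcal/mol in a conductor-like polarizable continuum model of acetonitrile: a change of +2.6 kcal/mol.

Among the steps counted for the class, 48 in all, the same change of medium shifts the barrier by +3.7 kcal/mol in the median, and by +2.2 kcal/mol to +4.7 kcal/mol in eight of ten; this step, itself counted, lies within that span.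

For a further step that belongs to this class, its barrier in the gas phase plus 3.7 kcal/mol stands for the one in the conductor-like model of acetonitrile; the margin that goes with the estimate is 1.5 kcal/mol (so far does the span reach from its median); no error of a continuum model is in that margin, only the spread of the shift.

With this step's own numbers the rule reads 2.2 kcal/mol plus 3.7 kcal/mol, or 5.9 kcal/mol; in the conductor-like model of acetonitrile the calculation finds 4.8 kcal/mol, and that leaves 1.1 kcal/mol, inside the margin; without the 3.7 kcal/mol of the rule the gap is 2.6 kcal/mol.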